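The bonds to make and break are named by the atom labels in this drawing: `C[N+:7]([CH-:8][C:6](C(F)F)=[CH2:2])=[CH2:4]>>C[N:7]1[CH:8]=[C:6](C(F)F)[CH2:2][CH2:4]1`. C4-C2 forms, and it is the one new bond; nothing is drawn as breaking. In the same step, N7-C4 drops to a single bond, C6-C2 drops to a single bond, and C8-C6 rises to a double bond. On the left, C4 is a methylene end on N7 and C2 is a methylene end on C6, with C8 between N7 and C6. The reactant carries a formal plus on N7 and a formal minus on C8, and the product carries neither charge. The methyl group stays on N7 and the difluoromethyl group stays on C6. The product, `CN1C=C(C(F)F)CC1`, is a five-membered ring with one nitrogen in it.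

The step drawn here, read from left to right, is a 1,5-electrocyclisation of a C-vinyl azomethine ylide.

Two questions matter to anyone planning around this step. How high is the climb to the saddle point? And how much does that one figure move when we change the kind of energy we quote, or the method we use on the same structures?

Barriers are counted from the reactant at its lowest located minimum; unless something else is named they are given in electronic energy, in the gas phase, at ωB97M-V/def2-TZVP//B3LYP-D3(BJ)/def2-SVP. On that footing, the calculation puts the step at a 9.6 kcal/mol barrier in electronic energy above the reactant at its lowest located minimum at ωB97M-V/def2-TZVP//B3LYP-D3(BJ)/def2-SVP in the gas phase.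

Now take the kinds of energy in turn, starting from that bare electronic figure. Next along the line comes a 9.4 kcal/mol barrier in electronic energy with zero-point energy above the reactant at its lowest located minimum at ωB97M-V/def2-TZVP//B3LYP-D3(BJ)/def2-SVP in the gas phase.

The enthalpy of activation is the heat that has to go in to take the reactant to the saddle point, with vibrational energy counted at both ends.

Here that step of the ladder comes out as an 8.9 kcal/mol barrier in enthalpy above the reactant at its lowest located minimum at ωB97M-V/def2-TZVP//B3LYP-D3(BJ)/def2-SVP in the gas phase. Free energy is the next rung, and it starts at a 10.0 kcal/mol barrier in free energy (harmonic, 1 atm) above the reactant at its lowest located minimum at ωB97M-V/def2-TZVP//B3LYP-D3(BJ)/def2-SVP in the gas phase. Changing how the low modes are handled gives a 9.9 kcal/mol barrier in free energy (low modes after Grimme, 1 atm) above the reactant at its lowest located minimum at ωB97M-V/def2-TZVP//B3LYP-D3(BJ)/def2-SVP in the gas phase. Changing the standard state gives a 10.0 kcal/mol barrier in free energy (harmonic, 1 M) above the reactant at its lowest located minimum at ωB97M-V/def2-TZVP//B3LYP-D3(BJ)/def2-SVP in the gas phase. Changing both gives a 9.9 kcal/mol barrier in free energy (low modes after Grimme, 1 M) above the reactant at its lowest located minimum at ωB97M-V/def2-TZVP//B3LYP-D3(BJ)/def2-SVP in the gas phase.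

Now hold the structures still and change the method. Side by side, the barrier in electronic energy above the reactant at its lowest located minimum in the gas phase, always with the saddle point and the minima on both sides as optimised at B3LYP-D3(BJ)/def2-SVP, comes to 10.1 kcal/mol at B3LYP-D3(BJ)/def2-SVP, 9.7 kcal/mol at B3LYP/6-31G(d), 10.2 kcal/mol at M06-2X/6-311+G(d,p), 9.0 kcal/mol at M06-2X/6-31G(d) and 9.6 kcal/mol at ωB97M-V/def2-TZVP. Taken one at a time, going from B3LYP-D3(BJ)/def2-SVP to B3LYP/6-31G(d)//B3LYP-D3(BJ)/def2-SVP, in electronic energy in the gas phase, moves the barrier, counted from the reactant at its lowest located minimum, by 0.4 kcal/mol, which counts as about the same. Next, going from B3LYP-D3(BJ)/def2-SVP to M06-2X/6-311+G(d,p)//B3LYP-D3(BJ)/def2-SVP, in electronic energy in the gas phase, moves the barrier, counted from the reactant at its lowest located minimum, by 0.1 kcal/mol, which counts as about the same. Finally, going from B3LYP-D3(BJ)/def2-SVP to M06-2X/6-31G(d)//B3LYP-D3(BJ)/def2-SVP, in electronic energy in the gas phase, lowers the barrier, counted from the reactant at its lowest located minimum, by 1.1 kcal/mol.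

Where does the closed ring leave us?

The step has a reaction energy of -44.7 kcal/mol in electronic energy between the minima at the two ends of the path at ωB97M-V/def2-TZVP//B3LYP-D3(BJ)/def2-SVP in the gas phase.

It also has a reaction energy of -39.2 kcal/mol in electronic energy between the minima at the two ends of the path at B3LYP-D3(BJ)/def2-SVP in the gas phase.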